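A: Start with what the forecaster could see: the two drawn structures, `C/[C:6]([O-])=[N+:4](/N=[NH2+])[NH-:8]` going to `C[C:6](=O)[NH:8]/[N:4]=N/N`, the bonds that change, the method and the medium. It saw no energy, no length and no charge from the calculation.

B: What do the drawings themselves say?

A: C6 bears a methyl group and an oxygen drawn with a negative charge, and it is drawn with a double bond to N4, which has a positive charge. N4 also bears N8, drawn as an anionic nitrogen with one hydrogen, and a two-nitrogen arm ending in a cationic nitrogen with two hydrogens. The product is drawn with no formal charges at all. N8-C6 forms and C6-N4 breaks, and the reacting atoms make a ring of three atoms at the transition state.

B: And how did the reasoning go from there?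

A: The forecaster pictured the anionic nitrogen as a nucleophile next to an electrophilic carbon. It reasoned that the carbon would bridge the two nitrogens while it moves across. The forecaster thought the collapse of a charge-separated reactant to a neutral product should release much energy. The forecaster concluded that the transition state should therefore come early. The new bond was expected to be still long there, and the breaking bond was expected to be stretched only somewhat.

B: What did it set against that driving force?

A: The forecaster argued that bending the angle at N4 and giving up part of the double bond would cost energy, and it thought the neutralisation of charge would pay some of that back. The barrier was expected to be moderate.

B: Then the geometry. Where does the new bond stand at the saddle point?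

A: The optimised structure has N8-C6 measuring 1.86 Å at the transition state. On that distance, the forecast of 1.95 Å for N8-C6 is 0.09 Å longer than the calculated value and counts as a hit. For reference, the path ends with N8-C6 measuring 1.38 Å at the product end of the path.

B: And the bond that is given up?

A: It starts with C6-N4 measuring 1.53 Å at the reactant end of the path, and the saddle point shows C6-N4 measuring 1.61 Å at the transition state. The forecast of 1.58 Å for C6-N4 is 0.03 Å shorter than the calculated value and counts as a hit.

B: Which motion carries the molecule over the top?

A: The saddle point has a single imaginary frequency of 440i cm-1, and of the stretching of the two forming and breaking bonds in the imaginary mode, N8-C6 makes up 82%.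

B: Lengths are one measure. What do the bond orders say about how far things have come?

A: A word on definitions: the charges are IAO charges and the bond orders are of Wiberg's kind, in the IAO basis, at B3LYP-D3(BJ)/def2-SVP. In these terms N8-C6 stands at 34% of its change in bond order at the transition state, and C6-N4 stands at 22% of its change in bond order. The third edge of the ring, the nitrogen-nitrogen bond, shows a bond order of 1.17 for N8-N4.

B: And the mean of the two?

A: On average the two forming and breaking bonds stand at 28% of their change in bond order. As to the place of the saddle point on the path, the blind forecast that the transition state would be early holds: the transition state is early.

B: Now the energies. What is the convention?

A: Throughout, barriers are counted from the minimum at the reactant end of the path; unless something else is named they are given in electronic energy, in the gas phase, at M06-2X/def2-TZVP//B3LYP-D3(BJ)/def2-SVP. Between its two ends the step has a reaction energy of -41.2 kcal/mol in electronic energy between the minima at the two ends of the path at M06-2X/def2-TZVP//B3LYP-D3(BJ)/def2-SVP in the gas phase.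

B: How high is the climb?

A: The calculation finds a barrier of 22.2 kcal/mol in electronic energy above the minimum at the reactant end of the path at M06-2X/def2-TZVP//B3LYP-D3(BJ)/def2-SVP in the gas phase. Set against this number, the blind forecast of 18.0 kcal/mol for the barrier in electronic energy above the minimum at the reactant end of the path at M06-2X/def2-TZVP//B3LYP-D3(BJ)/def2-SVP in the gas phase lies 4.2 kcal/mol under the calculated value.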